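Which bonds have to be made and broken in `CC[C@@H:2](C(F)(F)F)[C:1](=O)[CH:4]=[N+:7]=[N-:8]>>CC[C@@H:2](C(F)(F)F)[CH:4]=[C:1]=O.[N:7]#[N:8]`? C2-C4 forms, while C2-C1 and C4-N7 break.

The step drawn here, read from left to right, is a Wolff rearrangement.

What does the reactant carry at these atoms? The reactant `CC[C@H:2]([C:1](=O)[CH:4]=[N+:7]=[N-:8])C(F)(F)F` is a diazo ketone. C1 is its carbonyl carbon, bonded to oxygen, C2 and C4. C4 bears one hydrogen and the diazo group, in which N7 carries the formal positive charge and N8 the formal negative charge. C2 is a stereocentre and bears one hydrogen, an ethyl group and the trifluoromethyl group.

What stands on the right of the arrow? One product, `CC[C@H:2]([CH:4]=[C:1]=O)C(F)(F)F`, is a ketene, in which C4 bears one hydrogen and is bonded to C2. C1-C4 rises to a double bond, and C1 stands between C4 and the oxygen. The other product, `[N:7]#[N:8]`, is dinitrogen, made up of N7 and N8. N7-N8, drawn double in the reactant, is a triple bond in this molecule.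

One level serves throughout, B3LYP-D3(BJ)/def2-SVP, and the energies are electronic; the geometries are those optimised in the gas phase, and a solvent model enters by single-point energies on them; each barrier stands above the reactant at its lowest located minimum.

For this step a barrier of 43.7 kcal/mol in a conductor-like polarizable continuum model of acetonitrile stands beside one of 44.3 kcal/mol in the SMD (solvation model based on density) continuum model of acetonitrile, and the shift is +0.6 kcal/mol.

Among the steps counted for the class, 110 in all, the median of the shifts is +0.6 kcal/mol, and +0.3 kcal/mol to +0.8 kcal/mol is the span of eight in ten; this step, itself counted, lies within that span.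

With a further step of the class in view, its barrier in the conductor-like model of acetonitrile plus 0.6 kcal/mol stands for the one in the SMD model of acetonitrile, in most cases within 0.3 kcal/mol (so far does the span reach from its median); such a margin leaves each model's own error aside.

Put to this step, the rule gives 43.7 kcal/mol plus 0.6 kcal/mol, or 44.3 kcal/mol: to the tenth the barrier computed in the SMD model of acetonitrile; without the 0.6 kcal/mol of the rule the gap is 0.6 kcal/mol.

How often such an estimate holds was counted on some computed cases of the class; for further cases it may hold less often.

On the same geometries the more reliable ωB97M-V/def2-TZVP puts this step's gas-phase barrier 10.4 kcal/mol lower than B3LYP-D3(BJ)/def2-SVP does.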